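`Cl[C:6]1=[CH:2][C@@H:8](c2ccccc2)[N:7]=[N:4][CH2:1]1>>Cl[C:6](/[CH:2]=[CH:8]/c1ccccc1)=[CH2:1].[N:7]#[N:4]`

`O=C[C:6]1=[CH:2][C@H:8](c2ccccc2)[N:7]=[N:4][CH2:1]1>>O=C[C:6](/[CH:2]=[CH:8]/c1ccccc1)=[CH2:1].[N:7]#[N:4]`

As drawn, from left to right, either reaction is a retro-Diels-Alder loss of dinitrogen from a 3,6-dihydropyridazine to a diene.

Apart from the configuration drawn at C8, which does not affect the barriers, the single change between the two structures stands on C6: the chloro member carries a chlorine atom there, the formyl member a formyl group. Each reactant is a six-membered ring of four carbon atoms and two nitrogen atoms, running C6, C2, C8, N7, N4, C1 and back to C6. C2 and C6 share the carbon-carbon double bond of the ring, N4 and N7 share its nitrogen-nitrogen double bond, C1 is a methylene carbon, and C8 carries a hydrogen atom and a phenyl group. In both members two bonds break, C8-N7 and C1-N4. Among the bonds that remain, C2-C6 drops to a single bond, C8-C2 and C6-C1 each rise to a double bond, and N4-N7 rises to a triple bond. C6, the atom with the varied group, keeps all its neighbours and is bonded directly to C1, one of the two carbon atoms that lose a bond to nitrogen. The products are dinitrogen, made of N4 and N7, and an open-chain diene with the carbon chain C1, C6, C2, C8, which bears the phenyl group on C8 and the chlorine atom or the formyl group on C6.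

Every barrier below is an electronic energy in the gas phase; which barrier is the lower is said only for gaps over 1.0 kcal/mol; either member's barrier starts from the reactant at its lowest located minimum; no structure is optimised anew for either level: the geometries are those of B3LYP-D3(BJ)/def2-SVP.

The barriers at B3LYP-D3(BJ)/def2-SVP are 7.1 kcal/mol for the chloro member and 4.4 kcal/mol for the formyl member; between the two lies a gap of 2.7 kcal/mol, the formyl member being the lower.

At B3LYP-D3(BJ)/def2-TZVP the calculation gives 5.1 kcal/mol for the chloro member and 3.0 kcal/mol for the formyl member; between the two lies a gap of 2.1 kcal/mol, the formyl member being the lower.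

Going from B3LYP-D3(BJ)/def2-SVP to B3LYP-D3(BJ)/def2-TZVP, the barrier of the chloro member moves by -2.0 kcal/mol, that of the formyl member by -1.4 kcal/mol; the gap, the formyl member's barrier less the chloro member's, goes from -2.7 kcal/mol to -2.1 kcal/mol: a move of 0.6 kcal/mol.

Over 315 counted pairs, made of 253 reactions of this class, the median size of a barrier's move is 1.6 kcal/mol, that of a gap's move 0.3 kcal/mol; 0.7 kcal/mol or less is the move of eight gaps in ten; counted over the 144 pairs whose gap is called at B3LYP-D3(BJ)/def2-SVP: the same order at B3LYP-D3(BJ)/def2-TZVP in 123, the other order in none, too close to call in 21; this pair is one of those counted.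

Where a further pair of the class comes in, the gap at B3LYP-D3(BJ)/def2-TZVP is estimated as the gap at B3LYP-D3(BJ)/def2-SVP, plus or minus 0.7 kcal/mol in eight cases of ten; a single barrier is another matter: its median move, 1.6 kcal/mol, is at least twice the gap's, 0.3 kcal/mol; none of these numbers says how accurate either level is.

The gap of this pair moves by 0.6 kcal/mol, which lies within the 0.7 kcal/mol that covers eight cases of ten; the order of the two holds, with the formyl member the lower at B3LYP-D3(BJ)/def2-SVP as at B3LYP-D3(BJ)/def2-TZVP.

How often such an estimate holds was counted on some computed cases of the class; for further cases it may hold less often.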